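Student: What happens when `C/[N:3]=[N+:7](\C)[N-:4]C(C)=O` meets `[CH:8]#[C:5]C(F)(F)F`, and how high is the climb on the way?

Tutor: Start with the bonds, by their labels. Two bonds have to be made, N3-C8 and N4-C5. None has to be broken outright in the drawing. N3-N7, drawn double in the reactant, drops to a single bond. C8-C5, drawn triple in the alkyne, is drawn double in the product.

Now see who is who. In `CC(=O)[N-:4]/[N+:7](C)=[N:3]/C` the chain runs N4, N7, N3. N4 carries the acetyl group and the formal negative charge, N7 carries a methyl group and the formal positive charge, and N3 carries the other methyl group. In `FC(F)(F)[C:5]#[CH:8]` C5 bears the trifluoromethyl group and C8 bears the hydrogen. So N3 meets C8 and N4 meets C5: the two ends of the chain join the two ends of the triple bond. The product `CC(=O)[N:4]1[C:5](C(F)(F)F)=[CH:8][N:3](C)[N:7]1C` has a five-membered ring of N4, N7, N3, C8 and C5, with the acetyl group on N4 and the trifluoromethyl group on C5.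

As drawn, from left to right, this step is a 1,3-dipolar cycloaddition of an azimine to an alkyne.

That leaves several things open. Where on the path does the transition state lie, and how high is it? How many stages does the path have? Where does each new bond reach the midpoint of its change? And what energy separates the two ends?

Two conventions for what comes next. Barriers are counted from the complex of the two partners; unless something else is named they are given in electronic energy, in the gas phase, at B3LYP-D3(BJ)/def2-SVP. The charges are IAO charges and the bond orders are of Wiberg's kind, in the IAO basis.

Take the two gaps that must close, N3-C8 and N4-C5, at a point on the climb. In the calculation, at 24% of the stretch of the path in which the bonds change the electronic energy at B3LYP-D3(BJ)/def2-SVP in the gas phase is 10.8 kcal/mol above the complex of the two partners, with N3-C8 at 2.31 Å (bond order 0.17), N4-C5 at 2.49 Å (0.12).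

Now go to the top of the climb. Where does the transition state lie? The transition state comes at 43% of the stretch of the path in which the bonds change. Judged by how far the bond changes have come, the transition state is early.

How high is that crest? The path presents a 13.1 kcal/mol barrier in electronic energy above the complex of the two partners at B3LYP-D3(BJ)/def2-SVP in the gas phase. Beside that figure stands a 16.3 kcal/mol barrier in electronic energy above the complex of the two partners at ωB97M-V/def2-TZVP//B3LYP-D3(BJ)/def2-SVP in the gas phase.

How many stages are there between the two ends? The path runs in one stage.

Each new bond can also be followed on its own. For the bond at the hydrogen-bearing carbon, N3-C8 reaches half of its change at 54% of the stretch of the path in which the bonds change. For the bond at the carbon with the trifluoromethyl group, N4-C5 reaches half of its change at 67% of that stretch.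

Past the crest, read the same two gaps again, along with the energy that goes with them. On the far side, at 76% of the stretch of the path in which the bonds change the electronic energy at B3LYP-D3(BJ)/def2-SVP in the gas phase is 6.4 kcal/mol below the complex of the two partners, with N3-C8 at 1.59 Å (bond order 0.94), N4-C5 at 1.98 Å (0.63).

At 76% of that stretch the path is not yet at its end: the energy there lies 51.1 kcal/mol above the minimum at the product end of the path. The step comes with a reaction energy of -57.5 kcal/mol in electronic energy between the minima at the two ends of the path at B3LYP-D3(BJ)/def2-SVP in the gas phase.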